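Student: When the methyl group of this molecule moves from nitrogen to oxygen, what does the way across look like, and how high is it?

Tutor: Let us begin at the reactant end, with every bond still as drawn. The reactant is `[H]/[N:8]=[N+:9](\N[O-:7])[CH3:4]`. The methyl carbon C4 is bonded to N9, which carries a formal positive charge and is doubly bonded to N8. N9 also holds an amino nitrogen, and that nitrogen holds O7, which carries the formal negative charge. C4 and O7 are therefore separated by two atoms, N9 and the amino nitrogen, and share no bond. The product is `[H]/[N:8]=[N:9]\N[O:7][CH3:4]`. There the methyl group is attached to O7, N9 has only two neighbours, and both formal charges are gone. Reading one drawing against the other, C4-N9 breaks and C4-O7 forms, and the rest of the chain stays connected as it was.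

That leaves us with things the drawings cannot tell. How high is the top of the path? Where on the path does it lie? How do the two bonds to C4 stand at the points we stop at?

We need two conventions to talk about this. For the energies, barriers are counted from the minimum at the reactant end of the path; unless something else is named they are given in electronic energy, in the gas phase, at B3LYP-D3(BJ)/def2-SVP. For the bonds, by bond order is meant the Wiberg bond order in the IAO basis, by charge the IAO charge.

Now we walk. The thing to watch is the methyl carbon and its two partners, N9 on one side and O7 on the other. Our stop on the way up shows both distances: at 27% of the stretch of the path in which the bonds change the electronic energy at B3LYP-D3(BJ)/def2-SVP in the gas phase is 42.6 kcal/mol above the minimum at the reactant end of the path, with C4-O7 at 2.27 Å (bond order 0.12), C4-N9 at 1.94 Å (0.67).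

Next, where is the top? In the calculation the transition state lies at 50% of the stretch of the path in which the bonds change. With the bond changes as the yardstick, judged by how far the bond changes have come, the transition state is central. You may also ask which of the two bonds to C4 stands further at that place, and the computed bond orders say that C4-N9 is further along than C4-O7 at the transition state. Is there a pause anywhere, with one event finished and the other still waiting? Here the finding is that along the path the bonds change in one stage.

Now the height you asked about. The top of this path corresponds to a barrier of 54.4 kcal/mol in electronic energy above the minimum at the reactant end of the path at B3LYP-D3(BJ)/def2-SVP in the gas phase. An energy on the same geometries by the second method yields a barrier of 53.5 kcal/mol in electronic energy above the minimum at the reactant end of the path at ωB97M-V/def2-TZVP//B3LYP-D3(BJ)/def2-SVP in the gas phase.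

Finally we go over to the product side and look once again at the methyl carbon, at its distance to O7 and at what remains of its tie to N9: at 96% of the stretch of the path in which the bonds change the electronic energy at B3LYP-D3(BJ)/def2-SVP in the gas phase is 16.1 kcal/mol above the minimum at the reactant end of the path, with C4-O7 at 1.60 Å (bond order 0.88), C4-N9 at 2.31 Å (0.05).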